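How far along its path does the saddle point of this azide and propyne step lie, and does it go with its class?

Begin at the reactant end of the path, before any bond has started to change. What stands there is the left side of `O=[N+]([O-])c1cccc([N:3]=[N+:4]=[N-:2])c1.C[C:5]#[CH:7]>>C[c:5]1[n:2][n:4][n:3](-c2cccc([N+](=O)[O-])c2)[cH:7]1`. As drawn, from left to right, this step is a 1,3-dipolar cycloaddition of an azide to an alkyne.

Take the two molecules in turn. The azide is `O=[N+]([O-])c1cccc([N:3]=[N+:4]=[N-:2])c1`, a benzene ring carrying two groups: the azide chain and a nitro group, with one ring carbon between their points of attachment. The chain runs N3, N4, N2. N3 is the nitrogen bonded to the benzene ring, N4 is the middle nitrogen with a formal positive charge, and N2 is the end nitrogen with a formal negative charge and no substituent. The alkyne is `C[C:5]#[CH:7]`, propyne. Its triple bond C7-C5 has two different ends: C5 carries a methyl group, and C7 carries a hydrogen atom.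

Which bonds must change? Compare the two sides of the drawing atom by atom. Two bonds form: N3-C7 and N2-C5. Nothing is drawn as breaking, and every atom of both reactants stays in the product. Each new bond joins an end of the azide chain to an end of the alkyne. The pairing as drawn puts the hydrogen-bearing C7 on the ring-bearing N3, and the methyl-bearing C5 on the bare end nitrogen N2.

With both new bonds a ring closes: going round it one meets N3, N4, N2, C5, C7 and then N3 again. The product `C[c:5]1[cH:7][n:3](-c2cccc([N+](=O)[O-])c2)[n:4][n:2]1` has a five-membered ring of three nitrogens and two carbons, joined through one nitrogen to the benzene ring. The triple bond C7-C5 and the double bond N4-N2 of the left side both stand in that new ring on the right side. The groups stay where they were: the nitrophenyl group on N3, the methyl group on C5, the hydrogen atom on C7. N4 and N2 carry no substituent, and the nitro group stays on the benzene ring as drawn on both sides.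

Energies are electronic, at B3LYP-D3(BJ)/def2-SVP in the gas phase, counted from the complex of the two partners; how far a bond has come means the share made of its change in Wiberg bond order between the path's two ends. The barrier comes to 21.5 kcal/mol, the reaction energy to -62.6 kcal/mol. The saddle point has N3-C7 at 2.23 Å (bond order 0.26) and N2-C5 at 2.13 Å (bond order 0.31). At the saddle point the two forming bonds have come 23% of their way on the mean; its class, 204 steps computed alike, has a median of 22%, with eight of ten from 21% to 24%: this step lies at the upper edge of that span, within a point of its end. Halved at the median of their reaction energies, -66.6 kcal/mol, these steps show a median of 21% at the saddle points of the more downhill half and of 22% in the other half: within a point of each other: in this class the two halves do not part; this step is of the less downhill half. Beside two other classes computed alike, from the most downhill on, each with its median reaction energy and the median of how far the bonds have come at its saddle points: this step's class, 204 steps: -66.6 kcal/mol, 22%; a 1,3-dipolar cycloaddition of a diazo compound to a carbonyl group, 71 steps: -10.6 kcal/mol, 42%; a Nazarov cyclisation, 147 steps: -5.0 kcal/mol, 41%. On a next step of this step's class allow for 2 points to either side of the class's median: eight of ten or more of its steps lie within that.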